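`O=S(=O)(c1ccccc1)[CH:8]=[N+:5]=[N-:4].N#CC[C:2]#[CH:7]>>N#CC[C:2]1=[CH:7][C@@H:8](S(=O)(=O)c2ccccc2)[N:5]=[N:4]1`

`[CH2:8]=[N+:5]=[N-:4].N#CC[C:2]#[CH:7]>>N#CC[C:2]1=[CH:7][CH2:8][N:5]=[N:4]1`

As drawn, from left to right, either reaction is a 1,3-dipolar cycloaddition of a diazo compound to an alkyne.

The alkyne partner is the same in the phenylsulfonyl member and the hydrogen member: a terminal alkyne in which C7 bears a hydrogen and C2 bears a methylene group, and that methylene group carries a cyano group. The reacting chain of the diazo partner is also common to both, with C8 bonded to N5 and N5 bonded to N4; N5 has a formal positive charge and N4 a formal negative charge. In both reactions two bonds form, C8-C7 and N4-C2, and no bond breaks as drawn. C8-N5 drops to a single bond. C7-C2, a triple bond in the alkyne, is a double bond in the product.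

The one group that is changed is on C8. In the phenylsulfonyl member, C8 bears a hydrogen and a phenylsulfonyl group, whose sulfur is bonded to C8, to two oxygens and to a phenyl ring; in the hydrogen member, a second hydrogen takes the place of that group. The changed group stands directly on a reacting atom: C8 gains the new bond to C7.

Each product is a ring of five atoms, C2, C7, C8, N5 and N4, with a double bond between C2 and C7 and a double bond between N4 and N5. The methylene group with its cyano group stays on C2, next to N4 in the ring. C8 is the saturated ring atom: a methylene group in the product of the hydrogen member, and in the product of the phenylsulfonyl member a stereocentre bearing hydrogen and the phenylsulfonyl group, drawn as one enantiomer.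

The barriers are told in electronic energy, in the gas phase; at 1.0 kcal/mol or less a gap counts as too close to call; the energies at both levels rest on the geometries optimised at B3LYP-D3(BJ)/def2-SVP; either member's barrier starts from the separated molecules. The barriers at B3LYP-D3(BJ)/def2-SVP are 8.6 kcal/mol for the phenylsulfonyl member and 11.0 kcal/mol for the hydrogen member; the phenylsulfonyl member's is the lower by 2.4 kcal/mol. At ωB97M-V/def2-TZVP the calculation gives 15.2 kcal/mol for the phenylsulfonyl member and 14.4 kcal/mol for the hydrogen member; the gap, 0.8 kcal/mol, is too close to call. With the change of level the phenylsulfonyl member's barrier moves by +6.6 kcal/mol and the hydrogen member's by +3.4 kcal/mol: the gap (the hydrogen member's barrier less the phenylsulfonyl member's) goes from +2.4 kcal/mol to -0.8 kcal/mol and so moves by 3.2 kcal/mol. Among 327 counted pairs that 313 reactions of the class form, by size, the median move is 3.5 kcal/mol for a barrier and 0.4 kcal/mol for a gap, and eight gaps of ten move by 1.1 kcal/mol or less; of the 226 pairs whose gap is called at B3LYP-D3(BJ)/def2-SVP, the order is kept at ωB97M-V/def2-TZVP by 209, turned round by 4 and too close to call for 13; this pair is one of those counted. When a further pair of the class is taken up, what the gap is at B3LYP-D3(BJ)/def2-SVP serves as the estimate at ωB97M-V/def2-TZVP, and 1.1 kcal/mol is what eight of ten keep within; a single barrier is another matter: its median move, 3.5 kcal/mol, is at least twice the gap's, 0.4 kcal/mol; these numbers are on the change of level alone, not on how true either level is. The gap of this pair moves by 3.2 kcal/mol, which lies beyond the 1.1 kcal/mol of eight in ten; the phenylsulfonyl member has the lower barrier at B3LYP-D3(BJ)/def2-SVP; at ωB97M-V/def2-TZVP the two are too close to call.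

How often such an estimate holds was counted on some computed cases of the class; for further cases it may hold less often.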